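Start with the drawing. The nitrone `CC/[CH:7]=[N+:5](/C)[O-:6]` has an ethyl group and a hydrogen on C7 and a methyl group on N5. N5 stands between C7 and O6, with the formal positive charge on N5 and the formal negative charge on O6. The alkene `C[CH:2]=[CH2:3]` is propene: C2 carries a methyl group and C3 is the unsubstituted methylene end.

C7 and O6 are the two atoms that have to reach the alkene, and there are two ways to pair them with its carbons. In `CC/[CH:7]=[N+:5](/C)[O-:6].C[CH:2]=[CH2:3]>>CC[C@@H:7]1[N:5](C)[O:6][C@H:2](C)[CH2:3]1`, C7-C3 forms and O6-C2 forms, which puts the methyl-bearing carbon on oxygen. In `CC/[CH:7]=[N+:5](/C)[O-:6].C[CH:2]=[CH2:3]>>CC[C@@H:7]1[N:5](C)[O:6][CH2:3][C@H:2]1C`, C7-C2 forms and O6-C3 forms, which puts the methyl-bearing carbon next to C7. C7-N5 drops to a single bond and C2-C3 drops to a single bond on every path. Each pairing comes as endo and as exo, and the names of the four paths give the fork: the exo substituted carbon at oxygen path leads to `CC[C@H]1C[C@@H](C)ON1C`, the endo substituted carbon at oxygen path to `CC[C@H]1C[C@H](C)ON1C`, the endo substituted carbon at carbon path to `CC[C@H]1[C@H](C)CON1C` and the exo substituted carbon at carbon path to `CC[C@H]1[C@@H](C)CON1C`.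

The forecaster reasoned that the occupied pi orbital of the alkene would be concentrated on C3. It reasoned that C7 would be the most electrophilic site of the nitrone and should pair best with C3. Pairing C7 with C3 should also keep the propene methyl away from the ethyl group on C7. The endo arrangement should swing the propene methyl toward the methyl group on N5, and the exo arrangement should point it away. The forecaster expected that the barriers would rise from the exo substituted carbon at oxygen path through the endo substituted carbon at oxygen path and the exo substituted carbon at carbon path to the endo substituted carbon at carbon path.

What follows is electronic energy at ωB97M-V/def2-TZVP on geometries from B3LYP-D3(BJ)/def2-SVP in the gas phase, with each barrier counted from the separated molecules, wherever nothing else is named. On the four barriers, the blind forecast that the barriers would rise in the order the exo substituted carbon at oxygen path, the endo substituted carbon at oxygen path, the exo substituted carbon at carbon path and the endo substituted carbon at carbon path holds as far as the calculation tells them apart: in rising order of the barrier in electronic energy above the separated molecules at ωB97M-V/def2-TZVP//B3LYP-D3(BJ)/def2-SVP in the gas phase: the exo substituted carbon at oxygen path, 13.5 kcal/mol; the endo substituted carbon at oxygen path, 15.3 kcal/mol; the endo substituted carbon at carbon path, 17.1 kcal/mol, and the exo substituted carbon at carbon path, 18.0 kcal/mol, about the same.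

Now the saddle points themselves. By bond order is meant the Wiberg bond order in the IAO basis, by charge the IAO charge, at B3LYP-D3(BJ)/def2-SVP. The forming bonds in the pairing with oxygen on the methyl-bearing carbon stand at C7-C3 at 2.17 Å and O6-C2 at 2.17 Å at the transition state of the exo substituted carbon at oxygen path, and at C7-C3 at 2.17 Å and O6-C2 at 2.16 Å at the transition state of the endo substituted carbon at oxygen path. The other pairing comes to C7-C2 at 2.14 Å and O6-C3 at 2.13 Å at the transition state of the endo substituted carbon at carbon path, and to C7-C2 at 2.18 Å and O6-C3 at 2.12 Å at the transition state of the exo substituted carbon at carbon path. C7-C2 and O6-C3 are about equally far along at the transition state of the exo substituted carbon at carbon path. The transition state is early in all four paths.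

Next, the charge on the alkene carbons, path by path. One saddle point carries a charge of -0.33 e on C3 at the transition state of the exo substituted carbon at oxygen path and a charge of -0.06 e on C2. Its endo partner carries a charge of -0.34 e on C3 at the transition state of the endo substituted carbon at oxygen path and a charge of -0.06 e on C2. Across the fork there is a charge of -0.16 e on C2 at the transition state of the endo substituted carbon at carbon path and a charge of -0.23 e on C3. The last of the four carries a charge of -0.17 e on C2 at the transition state of the exo substituted carbon at carbon path and a charge of -0.23 e on C3. For the oxygen end, compare a charge of -0.46 e on O6 at the transition state of the exo substituted carbon at oxygen path with a charge of -0.43 e on O6 at the transition state of the exo substituted carbon at carbon path.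

Back to the energies, one pair of paths at a time. Within the pairing at oxygen, the barrier in electronic energy above the separated molecules at ωB97M-V/def2-TZVP//B3LYP-D3(BJ)/def2-SVP in the gas phase of the exo substituted carbon at oxygen path lies 1.8 kcal/mol below that of the endo substituted carbon at oxygen path. The exo substituted carbon at oxygen path is favoured over the endo substituted carbon at oxygen path, of the paths computed. Across the fork, the barrier in electronic energy above the separated molecules at ωB97M-V/def2-TZVP//B3LYP-D3(BJ)/def2-SVP in the gas phase of the endo substituted carbon at carbon path lies 3.6 kcal/mol above that of the exo substituted carbon at oxygen path. Among the two exo paths, the barrier in electronic energy above the separated molecules at ωB97M-V/def2-TZVP//B3LYP-D3(BJ)/def2-SVP in the gas phase of the exo substituted carbon at carbon path lies 4.5 kcal/mol above that of the exo substituted carbon at oxygen path. The whole series spans a range of 4.5 kcal/mol between the lowest and the highest value of the barrier in electronic energy above the separated molecules at ωB97M-V/def2-TZVP//B3LYP-D3(BJ)/def2-SVP in the gas phase in the series.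

Last, the products. Each is a ring of five atoms, C7, N5, O6 and the two alkene carbons, with the ethyl group still on C7 and the methyl group still on N5. In rising order of the reaction energy in electronic energy between the separate, relaxed molecules of the two sides at ωB97M-V/def2-TZVP//B3LYP-D3(BJ)/def2-SVP in the gas phase: the endo substituted carbon at oxygen path, -34.7 kcal/mol, and the exo substituted carbon at oxygen path, -34.0 kcal/mol, about the same; the endo substituted carbon at carbon path, -30.7 kcal/mol, and the exo substituted carbon at carbon path, -29.8 kcal/mol, about the same. Does the reaction energy go along with the barrier here?

Among the four paths, in every pair that differs in both, the lower barrier in electronic energy above the separated molecules at ωB97M-V/def2-TZVP//B3LYP-D3(BJ)/def2-SVP in the gas phase goes with the lower reaction energy between the separate, relaxed molecules of the two sides; in one further pair the barrier differs though the reaction energy does not.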